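We start at the board with `C[Si](C)(C)[C@H:6]1[C:3](C)=[C:9](C)[C:5]1=O>>C[Si](C)(C)/[CH:6]=[C:3](\C)[C:9](C)=[C:5]=O`. One bond has to break, C5-C6, and no new connection between atoms has to form. Let us take the left-hand side slowly. We have a four-membered ring with a ketone in it, a methyl group on each carbon of the ring double bond, and a trimethylsilyl group on the remaining ring carbon, which also carries one hydrogen. In the labels, C5 is the carbonyl carbon, C6 bears the silyl group, and C3 and C9 are the two alkene carbons. C5 is joined to C6 and to C9, and C6 is joined to C3. C5-C6 breaks, and the ring opens. The bonding along the chain then shifts: C3-C6 rises to a double bond, C9-C3 drops to a single bond, and C5-C9 rises to a double bond. On the right-hand side we have an open chain, with a ketene unit at C5 and C9 and a new alkene at C3 and C6.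

That new alkene is where the road forks. Both paths start from `C[C:9]1=[C:3](C)[C@H:6]([Si](C)(C)C)[C:5]1=O`, both break the same bond, and they go by the names of their products. The E-alkene path ends in `C[C:9](=[C:5]=O)/[C:3](C)=[CH:6]/[Si](C)(C)C`, and the Z-alkene path ends in `C[C:9](=[C:5]=O)/[C:3](C)=[CH:6]\[Si](C)(C)C`. The two drawings differ in the arrangement at the new alkene and nowhere else. The trimethylsilyl group stays on C6 on both paths, and the ketene unit is drawn alike on both.

Three things are open. How do the two transition states compare at C5-C6? How high is each barrier? Which path does the calculation favour, and by what gap? We take these in turn.

We begin at the transition states, with the bond that breaks. Bond orders are Wiberg bond orders in the IAO basis, at B3LYP-D3(BJ)/def2-SVP. Setting the two optimised structures beside each other, the two paths are about the same in the C5-C6 distance and the share of its change in bond order that C5-C6 has made, all at the transition state. The paths still carry their different names, one heading for the E-alkene and one for the Z-alkene.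

Now the heights of the two saddle points. Unless something else is named, barriers are counted from the reactant at its lowest located minimum and given in electronic energy, in the gas phase, at ωB97M-V/def2-TZVP//B3LYP-D3(BJ)/def2-SVP. For our two paths, going from the E-alkene path to the Z-alkene path lowers the barrier in electronic energy above the reactant at its lowest located minimum at ωB97M-V/def2-TZVP//B3LYP-D3(BJ)/def2-SVP in the gas phase by 4.4 kcal/mol, from 30.5 kcal/mol to 26.1 kcal/mol. The Z-alkene path is favoured over the E-alkene path, of the paths computed.

And the other ends of the paths, the two open-chain products measured against `CC1=C(C)[C@H]([Si](C)(C)C)C1=O`? On that question, the reaction energy in electronic energy between the reactant and the product, each at its lowest located minimum at ωB97M-V/def2-TZVP//B3LYP-D3(BJ)/def2-SVP in the gas phase on the E-alkene path, 5.1 kcal/mol, is lower than that on the Z-alkene path, 8.0 kcal/mol.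

A last comparison remains, the two saddle points at the level of the geometries themselves. The barrier in electronic energy above the reactant at its lowest located minimum at B3LYP-D3(BJ)/def2-SVP in the gas phase on the E-alkene path, 27.5 kcal/mol, is higher than that on the Z-alkene path, 23.6 kcal/mol.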